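In `N#C[C:2]1(C#N)[CH2:4][N:9]1c1ccc(C(F)(F)F)cc1>>N#C[C-:2](C#N)[N+:9](c1ccc(C(F)(F)F)cc1)=[CH2:4]` the left-hand structure carries two cyano groups on C2, a methylene end at C4, and on N9 a phenyl ring with a trifluoromethyl group in the para position. The left-hand molecule contains a three-membered ring, and both cyano groups share a single ring carbon.

The step drawn here, read from left to right, is a ring opening of an aziridine to an azomethine ylide.

Reading the drawing, one bond breaks, C2-C4, and the ring opens. N9-C4 rises to a double bond. The right-hand structure has a formal positive charge on N9 and a formal negative charge on C2, the carbon that still bears both cyano groups. The drawing leaves the course of these changes open, and the discussion of that course needs a convention: charges are IAO charges and bond orders are Wiberg bond orders in the IAO basis, at B3LYP-D3(BJ)/def2-SVP.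

Several questions arise. How long is C2-C4 at the transition state? How far has it travelled towards its product bond order, and what has happened at N9-C4 by then? What do the charges on the two carbons do on the way? How high is the barrier, and where does the step end?

Start with the breaking bond. The optimised reactant has C2-C4 at 1.52 Å at the reactant end of the path. The saddle point, characterised by a single imaginary frequency of 459i cm-1, has C2-C4 at 2.02 Å at the transition state. In terms of bond order, the same structure has C2-C4 with a bond order of 0.51 alongside N9-C4 with a bond order of 1.23. C2-C4 has covered 58% of the way to its product bond order.

Where, then, does the saddle point lie between reactant and product? This is a central transition state, and the path has a single stage.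

The formal charges of the right-hand structure direct attention to the two carbons of the breaking bond. On the side that bears the cyano groups, the calculation has C2 with a charge of 0.05 e at the reactant end of the path and C2 with a charge of -0.03 e at the transition state. At the methylene end stand C4 with a charge of -0.12 e at the reactant end of the path and C4 with a charge of -0.10 e at the transition state.

That leaves the energy. How high is the climb to this saddle point? Barriers are counted from the minimum at the reactant end of the path; unless something else is named they are given in enthalpy, in the gas phase, at ωB97M-V/def2-TZVP//B3LYP-D3(BJ)/def2-SVP. Here the calculation gives a 31.8 kcal/mol barrier in enthalpy above the minimum at the reactant end of the path at ωB97M-V/def2-TZVP//B3LYP-D3(BJ)/def2-SVP in the gas phase. Where does the step end, relative to its start? The right-hand structure is reached with a reaction energy in enthalpy between the minima at the two ends of the path at ωB97M-V/def2-TZVP//B3LYP-D3(BJ)/def2-SVP in the gas phase that comes to 8.1 kcal/mol.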